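Student: If a paper quotes a barrier for this hydrogen shift, how does that number depend on the level named next to it?

Tutor: Start with the drawing, `Oc1c[cH:5][n:7][nH]1>>O[c+]1c[c-:5][nH:7][nH]1`. The reactant `Oc1c[cH:5][n:7][nH]1` is a five-membered ring with two nitrogen atoms side by side. One of them already carries a hydrogen; the other, N7, carries none. C5 is the ring carbon bonded directly to N7, and it holds H5. On the far side of the ring sits a carbon with a hydroxyl group, next to the nitrogen that has its own hydrogen. In the product `O[c+]1c[c-:5][nH:7][nH]1` both nitrogen atoms bear a hydrogen, C5 is drawn with a negative formal charge and no hydrogen, and the hydroxyl-bearing carbon is drawn with a positive one.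

The step is then easy to name. C5-H5 breaks and N7-H5 forms, in the same step, and H5 passes between two atoms that are bonded to each other. Nothing else in the list of bonds changes.

The saddle point and the minima on both sides of it were optimised at B3LYP-D3(BJ)/def2-SVP; the other levels are single points on those structures. Two questions are open. What does the dispersion term do to this barrier? And what does going to M06-2X/def2-TZVP do to it?

Before any energy, the convention: energies are given in electronic energy at B3LYP-D3(BJ)/def2-SVP in the gas phase, unless something else is named, and a barrier is counted from the minimum at the reactant end of the path.

Take the dispersion term to begin with: at B3LYP-D3(BJ)/def2-SVP, in electronic energy, the D3(BJ) dispersion term moves the barrier, counted from the minimum at the reactant end of the path, by 0.0 kcal/mol, which counts as about the same. Now the change of level: set against B3LYP-D3(BJ)/def2-SVP, M06-2X/def2-TZVP//B3LYP-D3(BJ)/def2-SVP lowers the barrier, counted from the minimum at the reactant end of the path, by 1.1 kcal/mol, both in electronic energy in the gas phase.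

With the shifts told, how high is the barrier itself at each level? For this hydrogen shift, on the geometries optimised at B3LYP-D3(BJ)/def2-SVP, the saddle point's and those of the minima on both sides, the barrier in electronic energy above the minimum at the reactant end of the path in the gas phase comes to 79.0 kcal/mol at B3LYP-D3(BJ)/def2-SVP, 79.0 kcal/mol at B3LYP/def2-SVP and 78.0 kcal/mol at M06-2X/def2-TZVP.

What remains is the energy of the charge-separated product relative to the reactant. At the geometry's own level the step has a 47.8 kcal/mol reaction energy in electronic energy between the minima at the two ends of the path at B3LYP-D3(BJ)/def2-SVP in the gas phase. Leaving the dispersion term out, the calculation finds a 47.8 kcal/mol reaction energy in electronic energy between the minima at the two ends of the path at B3LYP/def2-SVP//B3LYP-D3(BJ)/def2-SVP in the gas phase. The third level assigns the step a 47.5 kcal/mol reaction energy in electronic energy between the minima at the two ends of the path at M06-2X/def2-TZVP//B3LYP-D3(BJ)/def2-SVP in the gas phase.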